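In `C[C@@H:3]1[CH:4]=[C:1](C2CCC2)[CH2:5][C:8](=O)[O:9]1>>C/[CH:3]=[CH:4]\[C:1](C1CCC1)=[CH2:5].O=[C:8]=[O:9]`, C5-C8 breaks and C3-O9 breaks. No bond forms between atoms that stood apart. The other changes lie in the bond orders: C5-C1 rises to a double bond, C4-C3 rises to a double bond, O9-C8 rises to a double bond, and C1-C4 drops to a single bond. The drawn ring of the reactant holds six atoms, O9, C8, C5, C1, C4 and C3, with the carbonyl oxygen on C8, the cyclobutyl ring on C1 and a methyl group on C3. C8 and O9 leave with the carbonyl oxygen as carbon dioxide, and C3, C4, C1 and C5 make up the diene. The step drawn here, read from left to right, is a retro-hetero-Diels-Alder loss of carbon dioxide from a 3,6-dihydro-2-pyranone to a diene.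

The saddle point of this step and the minima on both sides were optimised at B3LYP-D3(BJ)/def2-SVP in the gas phase, and every other level named here is a single point on those geometries. How high is the barrier at the level of the geometry? What does each single point give for this saddle point? What does the reaction energy come to at each level, and what shift separates each barrier from that of the geometry's own level?

Energies are given in electronic energy at B3LYP-D3(BJ)/def2-SVP in the gas phase, unless something else is named, and a barrier is counted from the reactant at its lowest located minimum. For this saddle point, the geometry's own level gives a barrier in electronic energy above the reactant at its lowest located minimum at B3LYP-D3(BJ)/def2-SVP in the gas phase that comes to 40.6 kcal/mol. A single point with a second basis set gives a barrier in electronic energy above the reactant at its lowest located minimum at B3LYP-D3(BJ)/6-31G(d)//B3LYP-D3(BJ)/def2-SVP in the gas phase that comes to 39.5 kcal/mol. A second functional, on the basis set of the geometry, gives a barrier in electronic energy above the reactant at its lowest located minimum at ωB97X-D/def2-SVP//B3LYP-D3(BJ)/def2-SVP in the gas phase that comes to 48.2 kcal/mol. That second functional with a third basis set gives a barrier in electronic energy above the reactant at its lowest located minimum at ωB97X-D/def2-TZVP//B3LYP-D3(BJ)/def2-SVP in the gas phase that comes to 45.7 kcal/mol.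

Now the reaction energies. The geometry's own level puts the step at a reaction energy of 7.7 kcal/mol in electronic energy between the separate, relaxed molecules of the two sides at B3LYP-D3(BJ)/def2-SVP in the gas phase. The single point with the second basis set has a reaction energy of 8.7 kcal/mol in electronic energy between the separate, relaxed molecules of the two sides at B3LYP-D3(BJ)/6-31G(d)//B3LYP-D3(BJ)/def2-SVP in the gas phase. The second functional on the basis set of the geometry has a reaction energy of 11.0 kcal/mol in electronic energy between the separate, relaxed molecules of the two sides at ωB97X-D/def2-SVP//B3LYP-D3(BJ)/def2-SVP in the gas phase. With the third basis set, that functional has a reaction energy of 5.0 kcal/mol in electronic energy between the separate, relaxed molecules of the two sides at ωB97X-D/def2-TZVP//B3LYP-D3(BJ)/def2-SVP in the gas phase.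

The shifts of the barrier against the geometry's own level come in the same order. For the second basis set, going from B3LYP-D3(BJ)/def2-SVP to B3LYP-D3(BJ)/6-31G(d)//B3LYP-D3(BJ)/def2-SVP, in electronic energy in the gas phase, lowers the barrier, counted from the reactant at its lowest located minimum, by 1.1 kcal/mol. For the second functional, going from B3LYP-D3(BJ)/def2-SVP to ωB97X-D/def2-SVP//B3LYP-D3(BJ)/def2-SVP, in electronic energy in the gas phase, raises the barrier, counted from the reactant at its lowest located minimum, by 7.7 kcal/mol. For that functional with the third basis set, going from B3LYP-D3(BJ)/def2-SVP to ωB97X-D/def2-TZVP//B3LYP-D3(BJ)/def2-SVP, in electronic energy in the gas phase, raises the barrier, counted from the reactant at its lowest located minimum, by 5.1 kcal/mol.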